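What does the step `COC(OC)[CH2:6][CH2:5][N+:9](C)(C)[CH2-:2]>>C[N:9](C)[CH3:2].COC(OC)[CH:6]=[CH2:5]` do to its bonds, and what reaction energy belongs to it?

In the reactant `[CH2-:2][N+:9](C)(C)[CH2:5][CH2:6]C(OC)OC`, the ammonium nitrogen N9 has a formal positive charge and two methyl groups; the carbon C2 next to it has the formal negative charge, and C6, next to C5, bears a dimethyl acetal carbon with its two methoxy groups.

The step drawn here, read from left to right, is an alpha',beta elimination of a free ammonium ylide over five centres, the ylide carbon taking the beta hydrogen, giving an alkene and a tertiary amine.

The product side holds two separate molecules, the tertiary amine `C[N:9](C)[CH3:2]`, which is trimethylamine, and the alkene `[CH2:5]=[CH:6]C(OC)OC`, the dimethyl acetal of propenal. New on the product side is the H6-C2 bond: C2, a methylene carbon with two hydrogens in the reactant, carries three in the amine and has become a methyl group. Gone are two bonds, H6-C6 and C5-N9. C6 has two hydrogens in the reactant, H6 among them, and one in the alkene. N9 is the neutral nitrogen of the amine, and neither product has a formal charge. C6-C5 rises to a double bond, with C5 as the terminal methylene of the alkene and C6 as the carbon that bears the acetal group.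

The level is B3LYP-D3(BJ)/def2-SVP in the gas phase, for geometries and harmonic frequencies too; the class is one in which one molecule becomes two; each reaction energy is the difference between the separate, relaxed molecules of the two sides: what the product side has, less what the reactant side has. For this step the calculation gives a reaction energy of -38.7 kcal/mol in electronic energy and of -41.7 kcal/mol with zero-point energy: its correction is -3.0 kcal/mol. Every vibration keeps some energy even at absolute zero, its zero-point energy; two molecules made from one have fewer vibrations together than the one had. Class aside, over 8,144 computed steps in which one molecule becomes two, none larger than 24 non-hydrogen atoms, around a median of -3.8 kcal/mol, four in five of the corrections lie from -5.0 kcal/mol to -2.4 kcal/mol; for a step whose class is not counted, that gives: electronic reaction energy less 3.8 kcal/mol, margin 1.4 kcal/mol. -3.4 kcal/mol is the median correction of 34 counted steps of this one class; four in five of them lie from -3.7 kcal/mol to -3.0 kcal/mol; this step lies at the upper end of that range. The class's rule gives a further step's reaction energy with zero-point energy as its electronic reaction energy less 3.4 kcal/mol, give or take 0.4 kcal/mol, as far as that range reaches from the median; both margins are on the correction between the two kinds of energy, neither on the level's own error. For this step the count of molecules alone leads to -42.5 kcal/mol, the calculation to -41.7 kcal/mol: a gap of 0.8 kcal/mol, inside the count's margin of 1.4 kcal/mol. The class's rule, worked likewise: -38.7 kcal/mol less 3.4 kcal/mol gives -42.1 kcal/mol, 0.4 kcal/mol from the computed -41.7 kcal/mol, inside the class's margin of 0.4 kcal/mol; of the two the class's rule lands nearer.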